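`c1cc([C@@H:6]2[CH:3]=[CH:8][CH2:2][N:4]=[N:5]2)co1>>c1cc(/[CH:6]=[CH:3]\[CH:8]=[CH2:2])co1.[N:5]#[N:4]`

`C[Si](C)(C)C[C@H:6]1[CH:3]=[CH:8][CH2:2][N:4]=[N:5]1>>C[Si](C)(C)C/[CH:6]=[CH:3]\[CH:8]=[CH2:2].[N:4]#[N:5]`

As drawn, from left to right, either reaction is a retro-Diels-Alder loss of dinitrogen from a 3,6-dihydropyridazine to a diene.

The same six-membered ring stands in both the 3-furyl member and the (trimethylsilyl)methyl member: four carbons and two nitrogens, read round the ring as C6, C3, C8, C2, N4, N5. One double bond joins N4 and N5, and the other joins C3 and C8. C2 is a plain methylene carbon. In each member C6-N5 breaks and C2-N4 breaks, and that takes both nitrogens out of the ring. N4-N5 ends up as the triple bond of dinitrogen. In the four-carbon chain that remains, C3-C8 drops to a single bond, C6-C3 rises to a double bond and C8-C2 rises to a double bond.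

The one thing changed is the group on C6. In the 3-furyl member, C6 carries a furan ring, five-membered with one oxygen. In the (trimethylsilyl)methyl member, C6 carries a methylene carbon bonded to a silicon atom with three methyl groups. In both members the group sits directly on a reacting atom, the carbon that gives up its bond to N5. The products are dinitrogen and an open-chain diene running from C2 to C6, with the group on C6.

The numbers compared are electronic energies at B3LYP-D3(BJ)/def2-SVP; the zero of both barriers is the reactant at its lowest located minimum; both media use one set of geometries, optimised in the gas phase; gaps of 1.0 kcal/mol or less are left uncalled.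

In the gas phase, the 3-furyl member has a barrier of 8.5 kcal/mol and the (trimethylsilyl)methyl member one of 12.5 kcal/mol: the 3-furyl member has the lower barrier, by 4.0 kcal/mol.

The 3-furyl member comes to a barrier of 9.8 kcal/mol in a conductor-like polarizable continuum model of toluene, the (trimethylsilyl)methyl member to one of 13.1 kcal/mol: the two lie 3.3 kcal/mol apart, and the 3-furyl member has the lower barrier.

With the change of medium the 3-furyl member's barrier moves by +1.3 kcal/mol and the (trimethylsilyl)methyl member's by +0.6 kcal/mol; taken as the (trimethylsilyl)methyl member's barrier less the 3-furyl member's, the gap is +4.0 kcal/mol in the gas phase and +3.3 kcal/mol in the conductor-like model of toluene, a move of 0.7 kcal/mol.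

With 315 pairs of 253 reactions of this class counted, by size, the median move is 1.1 kcal/mol for a barrier and 0.2 kcal/mol for a gap, and eight gaps of ten move by 0.4 kcal/mol or less; 144 of the pairs have a gap that is called in the gas phase: in the conductor-like model of toluene the order is kept in 127 of these, turned round in none and too close to call in 17; this pair is one of those counted.

When a further pair of the class is taken up, the gap in the gas phase carries over to the conductor-like model of toluene as it is, within 0.4 kcal/mol in eight cases of ten; a single barrier is another matter: its median move, 1.1 kcal/mol, is at least twice the gap's, 0.2 kcal/mol; these numbers leave aside how near the continuum model comes to the truth.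

Worked on this pair: a move of 0.7 kcal/mol, beyond the allowance of 0.4 kcal/mol; and the order stands: the lower barrier is the 3-furyl member's in the gas phase and in the conductor-like model of toluene.

How often such an estimate holds was counted on some computed cases of the class; for further cases it may hold less often.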